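The bonds to be made and broken stand in `C[CH:6]=[CH2:8].CN1N[C:9](=O)[C:5]1=O>>CN1N[C:9](=O)[CH:6](C)[CH2:8][C:5]1=O`: C6-C9 and C8-C5 form, C9-C5 breaks, and C6-C8 drops to a single bond.

Its class: steps of two public data sets, computed anew, in which bonds between the same elements form, break and change their order in the same pattern.

What are the two molecules? The one with the double bond is propene, and that double bond joins C6 and C8. The other is a ring of four atoms: two adjacent nitrogens and two adjacent carbonyl carbons, C5 and C9. One nitrogen carries a methyl group, the other a hydrogen.

What sits at the four carbons that react? C6 is the substituted end of the double bond and bears the methyl group and one hydrogen. C8 is the methylene end, with two hydrogens. C5 carries a carbonyl oxygen and is bonded to the nitrogen with the methyl group. C9 carries a carbonyl oxygen and is bonded to the nitrogen with the hydrogen. The single bond C9-C5 is the side of the ring that joins these two carbons.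

Which end of propene meets which carbonyl carbon? Propene has two different ends and the ring two different carbonyl carbons, and two pairings can be drawn. This step has one of them: C6, with its methyl group, meets C9, and the methylene end C8 meets C5.

What shape do the reacting atoms take at the saddle point? There C6, C8, C5 and C9 form a ring of four atoms.

What is new in the product? It is a ring of six atoms, with C6 and C8 now standing between the two carbonyl carbons. C6 now bears C9, C8, the methyl group and one hydrogen; C8 is a methylene group bonded to C5.

On geometries from B3LYP-D3(BJ)/def2-SVP throughout: electronic energies in the gas phase, with barriers from the separated molecules. This step's barrier is 60.1 kcal/mol at B3LYP/def2-SVP and 52.9 kcal/mol at B3LYP-D3(BJ)/def2-SVP: it moves by -7.2 kcal/mol. The 189 steps of its class computed alike show -7.1 kcal/mol in the median for that change, eight of ten between -8.6 kcal/mol and -5.6 kcal/mol: this step lies inside that span. What to allow for on a next step of this class computed alike: 1.5 kcal/mol around the barrier at B3LYP/def2-SVP with the class's median added, as in eight of ten or more of these steps. This step's own sum, 53.0 kcal/mol, misses its barrier at B3LYP-D3(BJ)/def2-SVP by 0.1 kcal/mol: within the allowance; taken as it is, the barrier at B3LYP/def2-SVP misses that at B3LYP-D3(BJ)/def2-SVP by 7.2 kcal/mol; this step is itself among the 189 steps counted.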